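`COC(=O)[C:6]1=[C:7](F)[C@@H:2]2CC[C@H:4]1[C:3]2=[O:8]`

Two bonds have to break, C2-C3 and C4-C3, in this reaction: `COC(=O)[C:6]1=[C:7](F)[C@@H:2]2CC[C@H:4]1[C:3]2=[O:8]>>COC(=O)[C:6]1=[CH:4]CC[CH:2]=[C:7]1F.[C-:3]#[O+:8]`. As drawn, from left to right, this step is a cheletropic loss of carbon monoxide from a cyclic ketone to a diene.

What is the starting molecule? It is a bicyclic ketone. Its six-membered carbon ring runs from C6 through C7, C2 and two methylene groups to C4 and back to C6, with a double bond between C6 and C7. The carbonyl carbon C3, double-bonded to O8, bridges C2 and C4.

What sits at the reacting atoms? C6 carries a methyl ester group, C7 a fluorine atom, and C2 and C4 one hydrogen each.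

Which bonds of the ring change their drawn order? C2-C7 rises to a double bond, C6-C4 rises to a double bond, and C7-C6 drops to a single bond.

What do C3 and O8 form? They make up the second product, carbon monoxide, drawn with a C3-O8 triple bond, a formal negative charge on C3 and a formal positive charge on O8.

Nothing was optimised in a solvent model: the gas-phase geometries are kept, and the energy in such a model is computed on them as they are; barriers are heights above the reactant at its lowest located minimum; one level serves throughout, B3LYP-D3(BJ)/def2-SVP, and the energies are electronic. This step's barrier is 33.8 kcal/mol in the gas phase and 34.6 kcal/mol in a conductor-like polarizable continuum model of toluene, a shift of +0.8 kcal/mol with the change of medium. Taking the 453 counted steps of the class together, the barrier shifts by a median of +1.1 kcal/mol, in eight of ten steps by +0.6 kcal/mol to +1.4 kcal/mol; this step is one of the counted; it lies within that span. For a further step that belongs to this class, the class's rule gives that step's barrier in the conductor-like model of toluene as the one in the gas phase plus 1.1 kcal/mol, plus or minus 0.5 kcal/mol (so far does the span reach from its median); the margin takes up the spread of the shift: how near a continuum model comes to a real solvent is another matter. Carried out on this step, the rule gives 33.8 kcal/mol plus 1.1 kcal/mol, that is 34.9 kcal/mol; the calculation in the conductor-like model of toluene gives 34.6 kcal/mol; the gap, 0.3 kcal/mol, lies inside the margin; had nothing been added, 0.8 kcal/mol would lie between the two.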